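`C[Si:1](C)(C)[N:4]1CC[C:8]1=[O:5]`

What happens to the shift of the trimethylsilyl group from nitrogen to oxygen when an acetyl group is put on the ring?

Start with the bonds. Si1-O5 forms and Si1-N4 breaks, while N4-C8 rises to a double bond and C8-O5 drops to a single bond. Si1 keeps its three methyl groups throughout; it changes partner, from N4 to O5. Both of these atoms are joined to C8, so the silicon travels between two ends of one amide unit. You can follow all of this on the labelled reaction, `C[Si:1](C)(C)[N:4]1CC[C:8]1=[O:5]>>C[Si:1](C)(C)[O:5][C:8]1=[N:4]CC1`.

Call this reaction, starting from `C[Si:1](C)(C)[N:4]1CC[C:8]1=[O:5]`, the hydrogen member. The acetyl member starts from `CC(=O)[C@@H]1C[N:4]([Si:1](C)(C)C)[C:8]1=[O:5]`, and its reaction is the same in every other respect. One hydrogen on the ring carbon joined to C8 has been replaced by an acetyl group. That ring carbon changes none of its bonds in the step. The group therefore stands on no reacting atom; the carbon that carries it is next to C8.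

Three things are open. What happens to the barrier? How far has each bond come at the transition state? Where does each reaction end?

Take the barrier now. Barriers are counted from the reactant at its lowest located minimum; unless something else is named they are given in electronic energy, in the gas phase, at ωB97M-V/def2-TZVP//B3LYP-D3(BJ)/def2-SVP. In the calculation, going from the hydrogen member to the acetyl member raises the barrier in electronic energy above the reactant at its lowest located minimum at ωB97M-V/def2-TZVP//B3LYP-D3(BJ)/def2-SVP in the gas phase by 2.1 kcal/mol, from 34.9 kcal/mol to 37.0 kcal/mol.

Next, the transition states. The bond orders are of Wiberg's kind, in the IAO basis, at B3LYP-D3(BJ)/def2-SVP. How far has Si1-O5 come in each member, and how far has Si1-N4 come? Look at the hydrogen member: at the transition state of the hydrogen member, Si1-O5 and Si1-N4 are about equally far along. Now the acetyl member: at the transition state of the acetyl member, Si1-O5 and Si1-N4 are about equally far along. Set side by side, the two members are about the same in the mean share of their change in bond order that the two forming and breaking bonds have made, the share of its change in bond order that Si1-O5 has made, the share of its change in bond order that Si1-N4 has made and the synchronicity, all at the transition state.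

Where does each saddle point lie along its path? The transition state is central in both members.

Now the end of the step, with `C[Si](C)(C)OC1=NCC1` and `CC(=O)[C@@H]1CN=C1O[Si](C)(C)C` as the products: the reaction energy in electronic energy between the separate, relaxed molecules of the two sides at ωB97M-V/def2-TZVP//B3LYP-D3(BJ)/def2-SVP in the gas phase for the hydrogen member, 8.2 kcal/mol, is lower than that for the acetyl member, 10.1 kcal/mol.

Back to the barrier, this time from the geometry optimisation: the barrier in electronic energy above the reactant at its lowest located minimum at B3LYP-D3(BJ)/def2-SVP in the gas phase for the hydrogen member, 38.8 kcal/mol, is lower than that for the acetyl member, 41.1 kcal/mol.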